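`C[Si-:4](C)[S@@H+:3]c1ccc(C(F)(F)F)cc1`

Two bonds have to change here, Si4-H3 and S3-H3, and this is the reaction as drawn: `C[Si-:4](C)[S@@H+:3]c1ccc(C(F)(F)F)cc1>>C[SiH:4](C)[S:3]c1ccc(C(F)(F)F)cc1`. The step drawn here, read from left to right, is a shift of a hydrogen from sulfur to silicon in the Lewis adduct of a silylene with a single thiol molecule, the second half of the insertion into the S-H bond, computed in the gas phase. Which of the two is made and which is broken? Si4-H3 forms and S3-H3 breaks. H3 is bonded to S3 on the left and to Si4 on the right, and these two atoms are direct neighbours. What do you see at the reacting atoms of the reactant, `C[Si-:4](C)[SH+:3]c1ccc(C(F)(F)F)cc1`? Si4 carries two methyl groups and a formal negative charge, and it is joined to S3 by a single bond. S3 carries a formal positive charge and is bonded to Si4, to H3 and to a carbon of a benzene ring. And what stands on that ring? A trifluoromethyl group, para to the sulfur. The two formal charges sit on neighbouring atoms, and the reactant as a whole is neutral. Now turn to the product, `C[SiH:4](C)[S:3]c1ccc(C(F)(F)F)cc1`. What is new in it is the Si4-H3 bond. Si4 now bears two methyl groups, the former H3 and S3, and no formal charge. S3 now bears Si4 and the ring, and no formal charge. The two barriers told here count from the reactant at its lowest located minimum; in this class one molecule passes through the saddle point; all at B3LYP-D3(BJ)/def2-SVP, geometries and harmonic frequencies too, as an ideal gas at 298.15 K and 1 atm. Zero-point energy, thermal enthalpy and entropy all change on the way up; the first two changes, and minus the temperature times the third, make the electronic barrier a free energy of activation. For this step the calculation gives 5.4 kcal/mol in electronic energy and 4.4 kcal/mol in free energy: its correction is -1.0 kcal/mol. The corrections of 141 counted steps of the class have a median of -2.2 kcal/mol; four fifths lie from -2.8 kcal/mol to -1.7 kcal/mol; the step told here lies over that range. The class's lesson for a further step: electronic barrier less 2.2 kcal/mol for the barrier in free energy; a margin of 0.6 kcal/mol covered at least four in five counted steps. Checked on this step itself: 3.2 kcal/mol from the rule, 4.4 kcal/mol from the calculation, a distance of 1.2 kcal/mol, outside the margin.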